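At the saddle point of `N#C[C:2]1=[CH:8][CH:3]=[CH:1]C1.O=[N+]([O-])[C:5]#[C:9]C(F)(F)F>>N#C[C@:2]12C[C@H:1]([CH:3]=[CH:8]1)[C:5]([N+](=O)[O-])=[C:9]2C(F)(F)F`, the reacting atoms form a ring of six: C2, C8, C3, C1, C5 and C9. Read the drawing round that ring. C2 carries the cyano group and sits at one end of the diene, and C1 sits at the other end. C9 carries the trifluoromethyl group, and C5 carries the nitro group. Two bonds form, C2-C9 and C1-C5. C2-C8 drops to a single bond, C3-C1 drops to a single bond, and C8-C3 rises to a double bond. C9-C5 is drawn triple on the left and double on the right. The five-membered ring of the first molecule keeps its methylene carbon, which becomes the bridge of the product.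

As drawn, from left to right, this step is a Diels-Alder reaction with an alkyne as the dienophile.

Anyone planning this reaction wants two numbers. How high is the barrier, and what is the energy between the two sides? And how far apart do those numbers lie from one level of theory to another?

The saddle point and the minima on both sides were optimised at B3LYP-D3(BJ)/def2-SVP, and every other level here is a single-point energy on those structures. Here the level is B3LYP-D3(BJ)/def2-SVP in the gas phase, energies are told in electronic energy and a barrier is measured from the separated molecules, save where something else is named. The calculation finds a 3.9 kcal/mol barrier at B3LYP-D3(BJ)/def2-SVP in the gas phase, in electronic energy, above the separated molecules. Between the two sides of the drawing it has a -48.3 kcal/mol reaction energy at B3LYP-D3(BJ)/def2-SVP in the gas phase, in electronic energy, between the separate, relaxed molecules of the two sides.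

Take next the level that opens with the same letters as the level of the geometry: B3LYP/6-31G(d). On the structures already in hand, the single points come to a 13.3 kcal/mol barrier at B3LYP/6-31G(d)//B3LYP-D3(BJ)/def2-SVP in the gas phase, in electronic energy, above the separated molecules. For the two sides of the drawing they give a -38.4 kcal/mol reaction energy at B3LYP/6-31G(d)//B3LYP-D3(BJ)/def2-SVP in the gas phase, in electronic energy, between the separate, relaxed molecules of the two sides. What gap separates that barrier from the first one? With B3LYP-D3(BJ)/def2-SVP as the reference, B3LYP/6-31G(d)//B3LYP-D3(BJ)/def2-SVP gives a barrier, counted from the separated molecules, that is 9.4 kcal/mol higher, in electronic energy in the gas phase.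

Two levels remain, each with a name of its own for both functional and basis set. The first of them is M06-2X/6-311+G(d,p). Its single points arrive at a 6.1 kcal/mol barrier at M06-2X/6-311+G(d,p)//B3LYP-D3(BJ)/def2-SVP in the gas phase, in electronic energy, above the separated molecules. Across the drawing they come with a -50.6 kcal/mol reaction energy at M06-2X/6-311+G(d,p)//B3LYP-D3(BJ)/def2-SVP in the gas phase, in electronic energy, between the separate, relaxed molecules of the two sides. And the gap this time? With B3LYP-D3(BJ)/def2-SVP as the reference, M06-2X/6-311+G(d,p)//B3LYP-D3(BJ)/def2-SVP gives a barrier, counted from the separated molecules, that is 2.2 kcal/mol higher, in electronic energy in the gas phase.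

That leaves ωB97M-V/def2-TZVP. On the same structures, its single points come to an 8.7 kcal/mol barrier at ωB97M-V/def2-TZVP//B3LYP-D3(BJ)/def2-SVP in the gas phase, in electronic energy, above the separated molecules. Its figure for the two sides is a -51.2 kcal/mol reaction energy at ωB97M-V/def2-TZVP//B3LYP-D3(BJ)/def2-SVP in the gas phase, in electronic energy, between the separate, relaxed molecules of the two sides. One last gap remains to ask about: how wide is it? With B3LYP-D3(BJ)/def2-SVP as the reference, ωB97M-V/def2-TZVP//B3LYP-D3(BJ)/def2-SVP gives a barrier, counted from the separated molecules, that is 4.8 kcal/mol higher, in electronic energy in the gas phase.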